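A: Start with the bonds. In `C/[C:7](C[NH:6][CH:2]=O)=[CH:5]\O` two bonds form, C2-C5 and N6-C7, and one bond, N6-C2, breaks. C7-C5, drawn double in the reactant, drops to a single bond in the product `C[C@:7]1([C@@H:5](O)[CH:2]=O)C[NH:6]1`.

B: Let me read that off the structures. The formyl carbon C2 leaves the nitrogen and ends up on C5, the carbon that bears the hydroxyl group. The nitrogen attaches to C7, the carbon with the methyl group.

A: Yes. N6 is already linked to C7 through one methylene group, so the bond N6-C7 closes a ring. In the drawn product that ring has three members: the nitrogen, the methylene carbon and the carbon that carries the methyl group.

B: And at the saddle point?

A: There the reacting atoms C2, C5, C7 and N6 form a ring of four atoms. The formyl group passes across the former double bond while the nitrogen takes the other end.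

B: Where were the structures optimised?

A: The saddle point and the minima on both sides of it were optimised at B3LYP-D3(BJ)/def2-SVP in the gas phase. Each other level is a single point on those geometries.

B: Then two things are open. What does a change of level do to the barrier of this step? And how high is the barrier at each level?

A: A convention comes ahead of any energy: unless something else is named, an energy here is an electronic energy at B3LYP-D3(BJ)/def2-SVP in the gas phase, and a barrier is counted from the minimum at the reactant end of the path.

B: Begin with the shift.

A: For the range-separated level with the triple-zeta basis, set against B3LYP-D3(BJ)/def2-SVP, ωB97M-V/def2-TZVP//B3LYP-D3(BJ)/def2-SVP lowers the barrier, counted from the minimum at the reactant end of the path, by 2.2 kcal/mol, both in electronic energy in the gas phase.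

B: Now the barriers themselves, level by level.

A: For this four-membered saddle point, on the geometries optimised at B3LYP-D3(BJ)/def2-SVP, the saddle point's and those of the minima on both sides, the barrier in electronic energy above the minimum at the reactant end of the path in the gas phase comes to 73.9 kcal/mol at B3LYP-D3(BJ)/def2-SVP, 74.9 kcal/mol at B3LYP/def2-SVP and 71.7 kcal/mol at ωB97M-V/def2-TZVP.

B: And the energy of reaction, starting with the geometry's own level?

A: The optimised minima yield a reaction energy of 30.7 kcal/mol in electronic energy between the minima at the two ends of the path at B3LYP-D3(BJ)/def2-SVP in the gas phase.

B: With the dispersion term left out?

A: The single points then yield a reaction energy of 31.8 kcal/mol in electronic energy between the minima at the two ends of the path at B3LYP/def2-SVP//B3LYP-D3(BJ)/def2-SVP in the gas phase.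

B: And the remaining level?

A: There the result is a reaction energy of 25.0 kcal/mol in electronic energy between the minima at the two ends of the path at ωB97M-V/def2-TZVP//B3LYP-D3(BJ)/def2-SVP in the gas phase.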